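The aryl group of `Fc1ccccc1[C:7]#[N+:3][S-:2]` sits on C7: a phenyl ring with a fluorine atom on the ring carbon next to the point of attachment. C7 is triple-bonded to N3, which carries a formal positive charge and is bonded in turn to S2, which carries a formal negative charge. N3 and S2 bear no further substituents, so the aryl group is the only group on this chain of three reacting atoms. The partner `[CH:5]#[C:4]OC` has a triple bond between C4 and C5. C4 carries a methoxy group through its oxygen atom, and C5 carries a single hydrogen atom. With the labels in place, the whole change reads `Fc1ccccc1[C:7]#[N+:3][S-:2].CO[C:4]#[CH:5]>>CO[c:4]1[s:2][n:3][c:7](-c2ccccc2F)[cH:5]1`. The two molecules join at both ends of the chain: C7-C5 forms between the aryl-bearing carbon and the hydrogen-bearing carbon, and S2-C4 forms between the sulfur and the methoxy-bearing carbon. In the same step, C7-N3 and C5-C4, both triple as drawn in the reactants, go down in order and become bonds of a ring. No bond breaks. The product `CO[c:4]1[cH:5][c:7](-c2ccccc2F)[n:3][s:2]1` contains a five-membered ring of one sulfur, one nitrogen and three carbon atoms. Going round this ring, the atoms run S2, N3, C7, C5, C4 and back to S2. The methoxy group stays on C4, which now stands between S2 and C5. The fluorine-bearing aryl group stays on C7, which stands between N3 and C5. C5 keeps its hydrogen atom and lies between the two substituted ring carbons.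

A card of this reaction's class is counted over 41 reactions that we have computed ourselves, each with a path that joins its two ends; each is, as drawn, a 1,3-dipolar cycloaddition of a nitrile sulfide to an alkyne; all of them are computed here along the path that bonds the substituted carbon of the alkyne to the sulfur end of the dipole, and pair a nitrile sulfide with a terminal alkyne. A barrier counts from the separated molecules; all energies are electronic, at ωB97M-V/def2-TZVP//B3LYP-D3(BJ)/def2-SVP in the gas phase. On the card the middle eight tenths of the barriers run from 5.6 kcal/mol to 11.5 kcal/mol, around a median of 8.4 kcal/mol. The card's test on itself: each member is left out in turn and given the median of the others; the mean absolute error is 1.9 kcal/mol, and 44% of the estimates lie within two kcal/mol. For this reaction the estimate, the median of the other members, is 8.4 kcal/mol. Computed for this reaction itself, the barrier is 10.9 kcal/mol. Against the card's middle eight tenths this barrier lies inside the span. The estimate came out 2.5 kcal/mol too low, a miss larger than the card's mean error of 1.9 kcal/mol. At the saddle point, for C7-C5 the card's middle eight tenths run from 2.16 Å to 2.36 Å, the card's estimate is 2.24 Å, the calculated length 2.34 Å; for S2-C4 the card's middle eight tenths run from 2.71 Å to 3.32 Å, the card's estimate is 2.85 Å, the calculated length 2.70 Å. Judged by how far the bond changes have come, the transition state is early.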